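Start with what you can read off the drawing. One molecule is `CCC[C:9]#[N+:8][S-:3]`: a chain of C9, N8 and S3, with a propyl group on C9 and nothing on S3. The other is `[CH2:6]=[CH:2]c1ccsc1`: a vinyl group on a thiophene ring, with the ring on C2 and a bare methylene at C6. What can happen when they meet? Each end of the three-atom chain must find one end of the carbon-carbon double bond, and there are two ways to do that. Either way the product holds a new five-membered ring.

One way is `CCC[C:9]#[N+:8][S-:3].c1cc([CH:2]=[CH2:6])cs1>>CCC[C:9]1=[N:8][S:3][C@H:2](c2ccsc2)[CH2:6]1`, the substituted carbon at sulfur path, named for the ring-bearing carbon that ends up bonded to sulfur. Here C9-C6 forms and S3-C2 forms. The other way is `CCC[C:9]#[N+:8][S-:3].c1cc([CH:2]=[CH2:6])cs1>>CCC[C:9]1=[N:8][S:3][CH2:6][C@@H:2]1c1ccsc1`, the substituted carbon at carbon path. Here C9-C2 forms and S3-C6 forms. On both paths C2-C6 drops to a single bond. C9-N8 is drawn as a triple bond in the reactant and as a double bond in each product.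

Which pairing would a forecaster pick, given only the structures? The forecaster reasoned that the occupied orbital of the alkene would have its largest coefficient on C6. The forecaster argued that the empty orbital of the other molecule would be largest on C9. Matching those two coefficients would pair C9 with C6 and S3 with C2. The forecaster thought that the propyl group and the thienyl ring should also keep apart. The forecaster expected that the substituted carbon at sulfur path would have the lower barrier and that the gap to the other path would be clear.

One convention comes in here: unless something else is named, an energy here is an electronic energy at ωB97M-V/def2-TZVP on geometries from B3LYP-D3(BJ)/def2-SVP in the gas phase, and a barrier is counted from the separated molecules. The order of the two barriers comes now: the blind forecast that the substituted carbon at sulfur path would have the lower barrier does not hold: the barrier in electronic energy above the separated molecules at ωB97M-V/def2-TZVP//B3LYP-D3(BJ)/def2-SVP in the gas phase on the substituted carbon at carbon path, 5.9 kcal/mol, is lower than that on the substituted carbon at sulfur path, 9.0 kcal/mol. The blind forecast of 2.5 kcal/mol for the gap by which the substituted carbon at sulfur path would lie below the other, both barriers taken in electronic energy above the separated molecules at ωB97M-V/def2-TZVP//B3LYP-D3(BJ)/def2-SVP in the gas phase, came out 5.6 kcal/mol too large.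

Set the two paths side by side, and the barrier in electronic energy above the separated molecules at ωB97M-V/def2-TZVP//B3LYP-D3(BJ)/def2-SVP in the gas phase of the substituted carbon at sulfur path lies 3.1 kcal/mol above that of the substituted carbon at carbon path. The substituted carbon at carbon path is favoured over the substituted carbon at sulfur path, of the paths computed. Next, a second pair of barriers: the barrier in electronic energy above the separated molecules at B3LYP-D3(BJ)/def2-SVP in the gas phase on the substituted carbon at carbon path, 1.1 kcal/mol, is lower than that on the substituted carbon at sulfur path, 3.4 kcal/mol. What about the products? The reaction energy in electronic energy between the separate, relaxed molecules of the two sides at ωB97M-V/def2-TZVP//B3LYP-D3(BJ)/def2-SVP in the gas phase on the substituted carbon at carbon path, -49.2 kcal/mol, and that on the substituted carbon at sulfur path, -48.7 kcal/mol, are about the same.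

Now walk to the transition states. Bond orders are Wiberg bond orders in the IAO basis and charges are IAO charges, at B3LYP-D3(BJ)/def2-SVP. The transition state is early in both paths. Take the substituted carbon at carbon path: C9-C2 stands at 29% of its change in bond order at the transition state of the substituted carbon at carbon path, and S3-C6 stands at 33% of its change in bond order. At the transition state of the substituted carbon at carbon path, S3-C6 and C9-C2 are about equally far along. Turn to the substituted carbon at sulfur path: C9-C6 stands at 30% of its change in bond order at the transition state of the substituted carbon at sulfur path, and S3-C2 stands at 21% of its change in bond order.

What do the atoms carry at these saddle points? You can begin at the propyl-bearing end of the chain, where the charge on C9 at the transition state of the substituted carbon at carbon path, 0.13 e, and that at the transition state of the substituted carbon at sulfur path, 0.11 e, are about the same. On the alkene carbons, the calculation has C2 with a charge of -0.17 e at the transition state of the substituted carbon at carbon path and C6 with a charge of -0.28 e. The other saddle point has C2 with a charge of -0.11 e at the transition state of the substituted carbon at sulfur path and C6 with a charge of -0.31 e. At the sulfur end, the charge on S3 at the transition state of the substituted carbon at sulfur path, -0.03 e, is more negative than that at the transition state of the substituted carbon at carbon path, 0.02 e. Does the charge on S3 go along with the barrier in this pair?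

In this pair the lower barrier in electronic energy above the separated molecules at ωB97M-V/def2-TZVP//B3LYP-D3(BJ)/def2-SVP in the gas phase goes with the more positive charge on S3 at the transition state.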